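`[CH:1]#[N+:9][O-:7].CCN(C)[C:6]#[N:2]>>CCN(C)[c:6]1[o:7][n:9][cH:1][n:2]1`

`FC(F)(F)[C:1]#[N+:9][O-:7].CCN(C)[C:6]#[N:2]>>CCN(C)[c:6]1[o:7][n:9][c:1](C(F)(F)F)[n:2]1`

As drawn, from left to right, either reaction is a 1,3-dipolar cycloaddition of a nitrile oxide to a cyano group.

The single change is the group on C1: the hydrogen member has a hydrogen atom there, the trifluoromethyl member a trifluoromethyl group, and nothing else differs between the two drawings. C1 is the carbon end of the nitrile oxide, a three-atom chain of C1, N9 and O7, with a triple bond C1-N9, a formal plus charge on N9 and a formal minus charge on O7. Both members share one partner: a cyano group, C6 triple-bonded to N2, with C6 attached to an amine nitrogen that carries one ethyl and one methyl group. Two bonds form, C1-N2 and O7-C6, and none breaks as drawn. C1-N9 and N2-C6 each drop to a double bond in the product's ring. The changed group therefore sits directly on C1, an atom that takes one of the new bonds. Each product is a neutral five-membered ring, running O7, N9, C1, N2, C6 and back to O7. The amine nitrogen stays on C6, and C1 keeps its hydrogen atom or trifluoromethyl group.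

The numbers compared are electronic energies in the gas phase; gaps of 1.0 kcal/mol or less are left uncalled; the two barriers have one kind of zero: the separated molecules; no structure is optimised anew for either level: the geometries are those of B3LYP-D3(BJ)/def2-SVP.

The hydrogen member comes to a barrier of 9.5 kcal/mol at B3LYP-D3(BJ)/def2-SVP, the trifluoromethyl member to one of 6.7 kcal/mol, a gap of 2.8 kcal/mol with the trifluoromethyl member as the lower.

The hydrogen member's barrier stands at 13.9 kcal/mol and the trifluoromethyl member's at 10.9 kcal/mol at ωB97M-V/def2-TZVP: the trifluoromethyl member has the lower one, by 3.0 kcal/mol.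

Going from B3LYP-D3(BJ)/def2-SVP to ωB97M-V/def2-TZVP, the barrier of the hydrogen member moves by +4.4 kcal/mol, that of the trifluoromethyl member by +4.2 kcal/mol: the gap (the trifluoromethyl member's barrier less the hydrogen member's) goes from -2.8 kcal/mol to -3.0 kcal/mol and so moves by 0.2 kcal/mol.

Among 60 counted pairs that 45 reactions of the class form, by size, the median move is 3.9 kcal/mol for a barrier and 0.3 kcal/mol for a gap, and eight gaps of ten move by 0.6 kcal/mol or less; where the gap is called at B3LYP-D3(BJ)/def2-SVP, in 44 pairs, the order holds at ωB97M-V/def2-TZVP in 40, turns in none and is too close to call in 4; this pair is one of those counted.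

When a further pair of the class is taken up, the gap at ωB97M-V/def2-TZVP is usually found within 0.6 kcal/mol of the gap at B3LYP-D3(BJ)/def2-SVP; against a gap's 0.3 kcal/mol, a barrier's own median move is 3.9 kcal/mol: twice as much or more; how true either level is lies outside these numbers.

This pair's own move of the gap, 0.2 kcal/mol, lies within the 0.6 kcal/mol of eight in ten; the pair's order holds: the trifluoromethyl member has the lower barrier at B3LYP-D3(BJ)/def2-SVP and at ωB97M-V/def2-TZVP.

How often such an estimate holds was counted on some computed cases of the class; for further cases it may hold less often.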